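In the reaction as drawn, `C[C@@H:1]([CH:9]=[CH2:3])[O:7][C:2](C(Cl)(Cl)Cl)=[NH:6]>>C/[CH:1]=[CH:9]\[CH2:3][NH:6][C:2](C(Cl)(Cl)Cl)=[O:7]`, C1 carries a methyl group, one hydrogen, the oxygen O7 and the alkene carbon C9, and it is a stereocentre. C9 bears one hydrogen and is doubly bonded to C3, a methylene end with two hydrogens. C2, the carbon between O7 and N6, carries the trichloromethyl group, and N6 carries one hydrogen.

As drawn, from left to right, this step is a [3,3]-sigmatropic rearrangement of an allylic imidate to an amide (the Overman type).

The molecule on the left is an open chain: the three carbons C1, C9 and C3 are joined through O7 to C2, and C2 holds N6 by a double bond. The molecule on the right is an open chain too, with the same atoms joined in a different order: C3 stands on N6, and C2 holds O7 by a double bond. Nothing leaves and nothing comes in, and no hydrogen changes its atom.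

Two units of three atoms face each other in this step, C1, C9 and C3 on one side and O7, C2 and N6 on the other. They start out joined at one end and finish joined at the other. One new bond is needed: N6-C3 forms. One bond goes: O7-C1 breaks. The other four changes belong to the double bonds. C2-O7 rises to a double bond. N6-C2 drops to a single bond. C1-C9 rises to a double bond. C9-C3 drops to a single bond. At the saddle point the reacting atoms form a ring of six atoms, in a chair shape.

The groups stay where they are. The methyl group remains on C1, which in the product is an alkene carbon with one hydrogen and is a stereocentre no longer. The methyl group and C3 are drawn on the same side of the C1-C9 double bond. The trichloromethyl group remains on C2, now the carbonyl carbon of the amide. N6 keeps its one hydrogen and stands between C2 and C3.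

At B3LYP-D3(BJ)/def2-SVP in the gas phase: electronic energies, counted from the minimum at the reactant end of the path; a bond's progress is the share made of its change in Wiberg bond order between the path's two ends.

The barrier comes to 31.0 kcal/mol, the reaction energy to -18.9 kcal/mol.

The saddle point has N6-C3 at 2.25 Å (bond order 0.27) and O7-C1 at 2.00 Å (bond order 0.35).

There the two forming and breaking bonds have come 45% of their way on the mean; in its class, 90 steps computed alike, the median is 45% and eight of ten lie between 43% and 48%: this step lies inside that span.

Of these steps the half with a reaction energy of -19.1 kcal/mol or under has its saddle points at a median of 45%, the other half at 46%: within a point of each other: in this class the two halves do not part; this step is of the less downhill half.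

Beside two other classes computed alike, from the most downhill on, each with its median reaction energy and the median of how far the bonds have come at its saddle points: 274 steps of the kind a retro-Diels-Alder loss of dinitrogen from a 3,6-dihydropyridazine to a diene: -31.5 kcal/mol, 38%; this step's own class, 90 steps: -19.1 kcal/mol, 45%; 34 steps of the kind a [2+2] cycloreversion of a beta-lactam to an alkene and an isocyanate: +13.8 kcal/mol, 66%.

Over the steps of this step's class the bond in N6-C3's place is the further along at the saddle point in 0 of every 100, the one in O7-C1's place in 92; in 8 the two are level or no call can be made; in this step O7-C1 is the further along.

Eight of ten or more of the steps of this step's class keep within 3 points of its median; allow for as much on a next step of the class.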